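`C/[N:3]=[C:8](\c1ccccc1Cl)[O:4][c:5]1ccccc1`

What does it do to this rearrangement when the group on C8 is a 2-chlorophenyl ring in place of an ethyl chain?

Let us draw the 2-chlorophenyl case on the board: `C/[N:3]=[C:8](\c1ccccc1Cl)[O:4][c:5]1ccccc1>>C[N:3]([C:8](c1ccccc1Cl)=[O:4])[c:5]1ccccc1`. The ethyl member starts from `CC/[C:8](=[N:3]\C)[O:4][c:5]1ccccc1` and ends at `CC[C:8]([N:3](C)[c:5]1ccccc1)=[O:4]`. We read the same change off both drawings. C5, the ring carbon, is bonded to oxygen at the start and to nitrogen at the end: C5-N3 forms and C5-O4 breaks. Between those two atoms, C8 stays bonded to both N3 and O4, and the drawn double bond moves across: O4-C8 rises to a double bond, and C8-N3 drops to a single bond.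

Where, then, is our swap? The varied group stands on C8. That carbon keeps its two neighbours, N3 and O4, and each of these atoms gains or loses a bond to C5. The group therefore sits next to the atoms that hand over C5, and one atom away from the forming and breaking bonds themselves.

We have three questions on the board. Does the barrier move from one member to the other? What do C5-N3 and C5-O4 look like at each transition state? And where does each member end?

We start with the barrier. The level is ωB97M-V/def2-TZVP//B3LYP-D3(BJ)/def2-SVP in the gas phase and the energies are given in electronic energy, unless something else is named; a barrier is counted from the reactant at its lowest located minimum. From the ethyl member to the 2-chlorophenyl member the barrier in electronic energy above the reactant at its lowest located minimum at ωB97M-V/def2-TZVP//B3LYP-D3(BJ)/def2-SVP in the gas phase goes up by 1.2 kcal/mol, from 40.9 kcal/mol to 42.1 kcal/mol.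

Now the saddle points. We ask about C5-N3, the new bond at N3, and then about C5-O4, the old bond at O4, along with the charges on C5, O4 and N3. The charges are IAO charges and the bond orders are of Wiberg's kind, in the IAO basis, at B3LYP-D3(BJ)/def2-SVP. The transition state is central in both members. The two members are about the same in the share of its change in bond order that C5-N3 has made, the share of its change in bond order that C5-O4 has made, the charge on C5, the charge on O4 and the charge on N3, all at the transition state.

Now the end of the path, the two products with C5 on N3. The 2-chlorophenyl member comes to a reaction energy of -19.7 kcal/mol in electronic energy between the separate, relaxed molecules of the two sides at ωB97M-V/def2-TZVP//B3LYP-D3(BJ)/def2-SVP in the gas phase for the 2-chlorophenyl member. The ethyl member comes to a reaction energy of -20.7 kcal/mol in electronic energy between the separate, relaxed molecules of the two sides at ωB97M-V/def2-TZVP//B3LYP-D3(BJ)/def2-SVP in the gas phase for the ethyl member.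

For the method behind the geometries, the barrier in electronic energy above the reactant at its lowest located minimum at B3LYP-D3(BJ)/def2-SVP in the gas phase for the ethyl member, 40.5 kcal/mol, and that for the 2-chlorophenyl member, 40.9 kcal/mol, are about the same.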